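Taking `CC(C)(C)[C-:7]([CH:3]=[CH2:2])[N+:5]#[C:8]C>>CC(C)(C)[C:7]1=[CH:3][CH2:2][C:8](C)=[N:5]1` as drawn, the bond to be made is C8-C2, and the bond to be given up is the second link of the double bond C3-C2. As drawn, from left to right, this step is a 1,5-electrocyclisation of a C-vinyl nitrile ylide.

The reactant `[CH2:2]=[CH:3][C-:7]([N+:5]#[C:8]C)C(C)(C)C` is an open chain of five heavy atoms, running C2, C3, C7, N5, C8. C2 is a terminal methylene carbon, doubly bonded to C3, and C3 carries one hydrogen. A single bond joins C3 to C7. C7 carries the formal negative charge and also bears a tert-butyl group. It is singly bonded to N5, which carries the formal positive charge. N5 is triply bonded to C8, and C8 bears a methyl group. The formal charges therefore stand on neighbouring atoms in the middle of the chain, and the two ends of the chain, C2 and C8, are the atoms that have to meet. The tert-butyl group stands on C7, an atom that takes on no new neighbour in this step; the methyl group stands on C8, one of the two ends.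

As the ends meet, C8-C2 forms. C3-C2 drops to a single bond, and C7-C3 rises to a double bond. The triple bond between nitrogen and C8 is drawn as a double bond on the product side.

The product `C[C:8]1=[N:5][C:7](C(C)(C)C)=[CH:3][CH2:2]1` carries no formal charges and holds a new five-membered ring of C7, C3, C2, C8 and N5. In it C2 is a ring methylene, C8 bears its methyl group and a double bond to N5, and C7 bears the tert-butyl group and a double bond to C3.

The geometries come from B3LYP-D3(BJ)/def2-SVP; the barriers, electronic energies in the gas phase, count from the reactant at its lowest located minimum. Between B3LYP-D3(BJ)/def2-SVP and B3LYP-D3(BJ)/def2-TZVP this step's barrier moves by -0.5 kcal/mol: from 12.1 kcal/mol to 11.6 kcal/mol. That move has a median of -0.7 kcal/mol in its class (66 steps computed alike) and runs from -1.2 kcal/mol to -0.5 kcal/mol in eight of ten: this step lies at the upper edge of that span. What to allow for on a next step of this class computed alike: 0.5 kcal/mol around the barrier at B3LYP-D3(BJ)/def2-SVP with the class's median added, as in eight of ten or more of these steps. For this step too the sum came within the allowance: 11.4 kcal/mol, 0.2 kcal/mol from its barrier at B3LYP-D3(BJ)/def2-TZVP; with nothing added the two barriers lie 0.5 kcal/mol apart; this step is one of the 66 steps counted.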